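I look at the drawing: `CO[c:2]1[cH:3][cH:4]c(=O)o[cH:9]1.CS[C:5]#[C:8]C>>CO[C:2]1=[CH:3][C@H:4]2C(=O)O[C@@H:9]1[C:5](SC)=[C:8]2C`. C4 carries a hydrogen and sits next to the lactone carbonyl carbon. C9 carries a hydrogen and sits next to the ring oxygen. C2, the neighbour of C9, bears the methoxy group. On the alkyne, C5 bears the methylthio group and C8 bears the methyl group. Two bonds form: C4-C8 and C9-C5. The step drawn here, read from left to right, is a Diels-Alder reaction of a 2-pyrone with an alkyne.

Now I ask how high the step stands. The forecaster reasoned that an alkyne would be a poor partner for this ring. It reasoned that the ring would have to distort and give up its delocalization. The forecaster concluded that the barrier would sit above that of a simple open-chain diene with an activated alkene. The forecaster argued that trading two pi bonds for two sigma bonds would release a lot of energy. It reasoned that the lost delocalization and the bridged lactone framework would eat into that gain. It expected a moderately downhill step.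

I need a convention before any number. The level is ωB97M-V/def2-TZVP//B3LYP-D3(BJ)/def2-SVP in the gas phase and the energies are given in electronic energy, unless something else is named; a barrier is counted from the separated molecules. The saddle point comes with a barrier of 20.8 kcal/mol in electronic energy above the separated molecules at ωB97M-V/def2-TZVP//B3LYP-D3(BJ)/def2-SVP in the gas phase. The blind forecast of 27.0 kcal/mol for the barrier in electronic energy above the separated molecules at ωB97M-V/def2-TZVP//B3LYP-D3(BJ)/def2-SVP in the gas phase lies 6.2 kcal/mol over the calculated value.

I go through the kinds of energy in turn. Zero-point energy comes in: I read a barrier of 21.8 kcal/mol in electronic energy with zero-point energy above the separated molecules at ωB97M-V/def2-TZVP//B3LYP-D3(BJ)/def2-SVP in the gas phase. Enthalpy is my next stop, with a barrier of 21.2 kcal/mol in enthalpy above the separated molecules at ωB97M-V/def2-TZVP//B3LYP-D3(BJ)/def2-SVP in the gas phase. Free energy comes after that, and I note a barrier of 36.2 kcal/mol in free energy (harmonic, 1 atm) above the separated molecules at ωB97M-V/def2-TZVP//B3LYP-D3(BJ)/def2-SVP in the gas phase. The treatment of low modes after Grimme places each vibration's entropy between that of a harmonic oscillator and that of a free rotor, the softer vibration closer to the rotor, while zero-point energy and enthalpy stay harmonic. With that treatment I write down a barrier of 36.2 kcal/mol in free energy (low modes after Grimme, 1 atm) above the separated molecules at ωB97M-V/def2-TZVP//B3LYP-D3(BJ)/def2-SVP in the gas phase. The standard state is the last switch, and I land on a barrier of 34.3 kcal/mol in free energy (low modes after Grimme, 1 M) above the separated molecules at ωB97M-V/def2-TZVP//B3LYP-D3(BJ)/def2-SVP in the gas phase.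

Now the starting point. I move the count and find a barrier of 28.4 kcal/mol in electronic energy above the complex of the two partners at ωB97M-V/def2-TZVP//B3LYP-D3(BJ)/def2-SVP in the gas phase. The same zero carries a barrier of 30.0 kcal/mol in free energy (low modes after Grimme, 1 M) above the complex of the two partners at ωB97M-V/def2-TZVP//B3LYP-D3(BJ)/def2-SVP in the gas phase. I still want the gap between the two zeros. Counted from the complex of the two partners the barrier in electronic energy at B3LYP-D3(BJ)/def2-SVP in the gas phase is 9.9 kcal/mol higher than counted from the separated molecules. One caution: in a basis of this size each partner borrows the other's basis functions once the two are close, which lowers the complex and the transition state by a few kcal/mol against the separated molecules (basis-set superposition).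

Now I turn to where the step leads. I record a reaction energy in electronic energy between the minima at the two ends of the path at B3LYP-D3(BJ)/def2-SVP in the gas phase that comes to -27.2 kcal/mol. I take a reaction energy in electronic energy between the minima at the two ends of the path at ωB97M-V/def2-TZVP//B3LYP-D3(BJ)/def2-SVP in the gas phase that comes to -31.8 kcal/mol. I also have a reaction energy in electronic energy between the separate, relaxed molecules of the two sides at ωB97M-V/def2-TZVP//B3LYP-D3(BJ)/def2-SVP in the gas phase that comes to -45.7 kcal/mol. The blind forecast of -18.0 kcal/mol for the reaction energy in electronic energy between the separate, relaxed molecules of the two sides at ωB97M-V/def2-TZVP//B3LYP-D3(BJ)/def2-SVP in the gas phase lies 27.7 kcal/mol over the calculated value.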